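`N#CC[N:7]=[N+:2]=[N-:6].N#C[C:1]#[CH:4]`

I start with the bonds. N7-C4 forms. N6-C1 forms. Those are the two new links, and nothing is drawn as breaking outright.

Now the molecules. The azide is `N#CC[N:7]=[N+:2]=[N-:6]`. N7 carries the cyanomethyl group, N2 sits in the middle with the formal positive charge, N6 is the terminal nitrogen with the formal negative charge. The alkyne is `N#C[C:1]#[CH:4]`. C1 bears the cyano group, C4 bears the hydrogen. I pair the ends as the labels tell me: the substituted nitrogen goes to the carbon with the hydrogen, the terminal nitrogen goes to the carbon with the cyano group. N7, N2 and N6 are already a chain, and C1 and C4 are already joined, so two new links close a ring. The product is `N#CC[n:7]1[n:2][n:6][c:1](C#N)[cH:4]1`, a five-membered ring with three nitrogens and two carbons.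

What is left inside the ring? C4-C1 was drawn triple in the alkyne and is a ring bond in the product. I commit to that and move on.

Next I need energies, and I must fix what they mean. The convention is this: unless something else is named, an energy here is an electronic energy at B3LYP-D3(BJ)/def2-SVP in the gas phase, and a barrier is counted from the separated molecules. The saddle point and the minima on both sides were optimised at B3LYP-D3(BJ)/def2-SVP, and every other level is a single point on those structures.

My questions are plain. What does the dispersion term do to the barrier? What does each change of level do to it? How high is the barrier at each level?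

I take the dispersion term to begin with. In the calculation, at B3LYP-D3(BJ)/def2-SVP, in electronic energy, the D3(BJ) dispersion term lowers the barrier, counted from the separated molecules, by 4.9 kcal/mol.

Then the other levels, one name after another. For the second hybrid with the same basis set, in electronic energy in the gas phase, the change from B3LYP-D3(BJ)/def2-SVP to PBE0-D3(BJ)/def2-SVP//B3LYP-D3(BJ)/def2-SVP moves the barrier, counted from the separated molecules, by 0.6 kcal/mol, which counts as about the same. Going on, in electronic energy in the gas phase, the change from B3LYP-D3(BJ)/def2-SVP to M06-2X/def2-TZVP//B3LYP-D3(BJ)/def2-SVP raises the barrier, counted from the separated molecules, by 7.2 kcal/mol. For the remaining one, in electronic energy in the gas phase, the change from B3LYP-D3(BJ)/def2-SVP to ωB97X-D/6-311+G(d,p)//B3LYP-D3(BJ)/def2-SVP raises the barrier, counted from the separated molecules, by 5.2 kcal/mol.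

Now the barriers themselves, in that order. The geometry's own level yields a barrier of 13.4 kcal/mol in electronic energy above the separated molecules at B3LYP-D3(BJ)/def2-SVP in the gas phase. With the dispersion term left off, the computed value is a barrier of 18.3 kcal/mol in electronic energy above the separated molecules at B3LYP/def2-SVP//B3LYP-D3(BJ)/def2-SVP in the gas phase. The next single point has a barrier of 12.9 kcal/mol in electronic energy above the separated molecules at PBE0-D3(BJ)/def2-SVP//B3LYP-D3(BJ)/def2-SVP in the gas phase. After it comes a barrier of 20.6 kcal/mol in electronic energy above the separated molecules at M06-2X/def2-TZVP//B3LYP-D3(BJ)/def2-SVP in the gas phase. The list of barriers closes with a barrier of 18.6 kcal/mol in electronic energy above the separated molecules at ωB97X-D/6-311+G(d,p)//B3LYP-D3(BJ)/def2-SVP in the gas phase.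

The reaction energies get their own pass, same order. For ring closure I find a -71.4 kcal/mol reaction energy in electronic energy between the separate, relaxed molecules of the two sides at B3LYP-D3(BJ)/def2-SVP in the gas phase. Leaving off the dispersion term, I have a -66.6 kcal/mol reaction energy in electronic energy between the separate, relaxed molecules of the two sides at B3LYP/def2-SVP//B3LYP-D3(BJ)/def2-SVP in the gas phase. Then there is a -81.2 kcal/mol reaction energy in electronic energy between the separate, relaxed molecules of the two sides at PBE0-D3(BJ)/def2-SVP//B3LYP-D3(BJ)/def2-SVP in the gas phase. Next stands a -70.0 kcal/mol reaction energy in electronic energy between the separate, relaxed molecules of the two sides at M06-2X/def2-TZVP//B3LYP-D3(BJ)/def2-SVP in the gas phase. The final entry is a -73.6 kcal/mol reaction energy in electronic energy between the separate, relaxed molecules of the two sides at ωB97X-D/6-311+G(d,p)//B3LYP-D3(BJ)/def2-SVP in the gas phase.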